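`c1ccc([C:4]#[N+:1][S-:6])cc1.C[C:2]#[C:3]c1ccco1`

A phenyl group sits on C4 of the nitrile sulfide, and the two carbons of the alkyne carry a methyl group and a furan ring, in the reaction `c1ccc([C:4]#[N+:1][S-:6])cc1.C[C:2]#[C:3]c1ccco1>>C[c:2]1[c:4](-c2ccccc2)[n:1][s:6][c:3]1-c1ccco1`.

The step drawn here, read from left to right, is a 1,3-dipolar cycloaddition of a nitrile sulfide to an alkyne.

The nitrile sulfide is drawn as an open chain of C4, N1 and S6, with a triple bond from C4 to N1, a formal positive charge on N1 and a formal negative charge on the terminal S6. The phenyl group stands at the carbon end of this chain, and S6 at the other end bears no substituent. In the alkyne, a triple bond joins C2 to C3. C2 bears the methyl group. C3 bears the furan ring, attached through the ring carbon next to the furan oxygen. Neither alkyne carbon carries a hydrogen. Two bonds form. The new bond C4-C2 joins the phenyl-bearing carbon to the methyl-bearing carbon, and the new bond S6-C3 joins the sulfur to the furan-bearing carbon. The product is an isothiazole, a five-membered ring in which C2 lies between C4 and C3, and N1 and S6 are neighbours. C4-N1, a triple bond in the nitrile sulfide, is a ring bond of the isothiazole, and C2-C3, a triple bond in the alkyne, is a ring bond there as well. The formal charges on N1 and S6 are absent from the product as drawn.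

Every barrier is taken from the separated molecules; every structure stays as optimised in the gas phase; a solvent model changes the energy alone; one level serves throughout, B3LYP-D3(BJ)/def2-SVP, and the energies are electronic. This step's barrier is 9.9 kcal/mol in the gas phase and 12.0 kcal/mol in a conductor-like polarizable continuum model of acetonitrile: a change of +2.1 kcal/mol. Looking at all 413 counted steps of this class, this change of medium moves the barrier by +2.5 kcal/mol in the median; +1.9 kcal/mol to +3.8 kcal/mol covers eight of ten steps; this step belongs to those counted and lies within that span. When a further step of the class is taken up, add 2.5 kcal/mol to the value in the gas phase, and the result estimates that step's barrier in the conductor-like model of acetonitrile; that estimate has a margin of 1.3 kcal/mol, the farthest that the span runs from its median; such a margin leaves the continuum model's own error aside; the margin of this class is larger than half of its median shift (1.3 kcal/mol against 2.5 kcal/mol): in eight of ten counted steps the barrier shifts the same way, by +1.9 kcal/mol at one end and +3.8 kcal/mol at the other. This step's barrier by the rule is 9.9 kcal/mol plus 2.5 kcal/mol, which is 12.4 kcal/mol; in the conductor-like model of acetonitrile the calculation finds 12.0 kcal/mol; the gap, 0.4 kcal/mol, lies inside the margin; with nothing added the gap would be 2.1 kcal/mol.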